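Which bonds have to be made and broken in `COC(=O)[C:1]#[N+:8][N-:9]C.c1ccc([N:4]=[C:2]=[S:5])cc1>>COC(=O)[c:1]1[n:8][n:9](C)/[c:2](=[N:4]\c2ccccc2)[s:5]1`? Two have to be made, C1-S5 and N9-C2, and none is drawn as breaking outright. C1 carries the ester group and N9 the methyl group. C2 is the central carbon of `[S:5]=[C:2]=[N:4]c1ccccc1`, with S5 on one side and N4, bearing the phenyl group, on the other. S5-C2 drops to a single bond, and the C1-N8 triple bond drops to a double bond. The product holds a five-membered ring.

The step drawn here, read from left to right, is a 1,3-dipolar cycloaddition of a nitrile imine to an isothiocyanate.

What has to be known before anyone quotes a barrier for this step? How high does the saddle point stand, in which kind of energy, counted from where, and with which method? Does the number stay put when one of these choices is exchanged?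

The level here is ωB97M-V/def2-TZVP//B3LYP-D3(BJ)/def2-SVP in the gas phase and the kind of energy electronic energy, save where another is named; a barrier is measured from the separated molecules. How high, then, is the saddle point? The calculation gives a barrier of 8.4 kcal/mol at ωB97M-V/def2-TZVP//B3LYP-D3(BJ)/def2-SVP in the gas phase, in electronic energy, above the separated molecules.

Is bare electronic energy enough? Zero-point energy is the vibrational energy that a molecule keeps even in its lowest vibrational state. With that term included, the saddle point has a barrier of 8.6 kcal/mol at ωB97M-V/def2-TZVP//B3LYP-D3(BJ)/def2-SVP in the gas phase, in electronic energy with zero-point energy, above the separated molecules. Enthalpy is the next kind to check, and it brings a barrier of 8.4 kcal/mol at ωB97M-V/def2-TZVP//B3LYP-D3(BJ)/def2-SVP in the gas phase, in enthalpy, above the separated molecules.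

Free energy asks for two further choices, a treatment of the low modes and a standard state. The harmonic treatment comes to a barrier of 21.6 kcal/mol at ωB97M-V/def2-TZVP//B3LYP-D3(BJ)/def2-SVP in the gas phase, in free energy (harmonic, 1 atm), above the separated molecules. With the standard state exchanged, the same treatment comes to a barrier of 19.8 kcal/mol at ωB97M-V/def2-TZVP//B3LYP-D3(BJ)/def2-SVP in the gas phase, in free energy (harmonic, 1 M), above the separated molecules. The low modes can be handled another way, which yields a barrier of 22.5 kcal/mol at ωB97M-V/def2-TZVP//B3LYP-D3(BJ)/def2-SVP in the gas phase, in free energy (low modes after Grimme, 1 atm), above the separated molecules. That handling at the other standard state yields a barrier of 20.7 kcal/mol at ωB97M-V/def2-TZVP//B3LYP-D3(BJ)/def2-SVP in the gas phase, in free energy (low modes after Grimme, 1 M), above the separated molecules.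

Does the step from electronic to free energy depend on the method used? A second look, on the method of the geometry, answers that: the barrier, counted from the separated molecules, rises by 13.2 kcal/mol when free energy (harmonic, 1 atm) takes the place of electronic energy at B3LYP-D3(BJ)/def2-SVP in the gas phase.

What happens when the structures stay fixed and the method is exchanged? Level after level on the same structures (the saddle point and the minima on both sides, from B3LYP-D3(BJ)/def2-SVP), the barrier in electronic energy above the separated molecules in the gas phase reads 3.3 kcal/mol at B3LYP-D3(BJ)/def2-SVP, 11.1 kcal/mol at B3LYP/6-31G(d), 7.7 kcal/mol at ωB97X-D/def2-SVP, 10.7 kcal/mol at ωB97X-D/def2-TZVP and 8.4 kcal/mol at ωB97M-V/def2-TZVP. How large is each departure from the geometry's own method? In electronic energy in the gas phase, the change from B3LYP-D3(BJ)/def2-SVP to B3LYP/6-31G(d)//B3LYP-D3(BJ)/def2-SVP raises the barrier, counted from the separated molecules, by 7.8 kcal/mol. Next, in electronic energy in the gas phase, the change from B3LYP-D3(BJ)/def2-SVP to ωB97X-D/def2-SVP//B3LYP-D3(BJ)/def2-SVP raises the barrier, counted from the separated molecules, by 4.4 kcal/mol. Then, in electronic energy in the gas phase, the change from B3LYP-D3(BJ)/def2-SVP to ωB97X-D/def2-TZVP//B3LYP-D3(BJ)/def2-SVP raises the barrier, counted from the separated molecules, by 7.4 kcal/mol.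

One question remains about the barrier: what does a surrounding continuum do to it? For toluene, the barrier, counted from the separated molecules, rises by 1.4 kcal/mol on the way from the gas phase into a conductor-like polarizable continuum model of toluene, at B3LYP-D3(BJ)/def2-SVP, in electronic energy. The second toluene model gives this: the barrier, counted from the separated molecules, rises by 2.0 kcal/mol on the way from the gas phase into the SMD (solvation model based on density) continuum model of toluene, at B3LYP-D3(BJ)/def2-SVP, in electronic energy. For acetonitrile, the barrier, counted from the separated molecules, rises by 2.3 kcal/mol on the way from the gas phase into a conductor-like polarizable continuum model of acetonitrile, at B3LYP-D3(BJ)/def2-SVP, in electronic energy. The second acetonitrile model completes the set: the barrier, counted from the separated molecules, rises by 2.8 kcal/mol on the way from the gas phase into the SMD (solvation model based on density) continuum model of acetonitrile, at B3LYP-D3(BJ)/def2-SVP, in electronic energy.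

Where does the step lead once the ring has closed? The step ends with a -56.6 kcal/mol reaction energy at ωB97M-V/def2-TZVP//B3LYP-D3(BJ)/def2-SVP in the gas phase, in electronic energy, between the minima at the two ends of the path. The same step shows a -47.7 kcal/mol reaction energy at B3LYP-D3(BJ)/def2-SVP in the gas phase, in electronic energy, between the minima at the two ends of the path.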